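`Fc1ccc([C:1]2=[CH:3][CH2:7][CH2:2]2)cc1`

One position varies in this series, the group on C1, and ten groups are tried there: 4-fluorophenyl, 4-acetylphenyl, 4-methoxyphenyl, 4-hydroxyphenyl, 4-bromophenyl, pentafluorophenyl, 4-cyanophenyl, 4-chlorophenyl, 4-(dimethylamino)phenyl and 3,5-difluorophenyl. Each reactant holds a four-membered ring of carbon atoms with one double bond in it, as in `Fc1ccc(C2=CCC2)cc1`. The labelled reaction of the 4-fluorophenyl member stands for all ten: `Fc1ccc([C:1]2=[CH:3][CH2:7][CH2:2]2)cc1>>Fc1ccc([C:1]([CH:3]=[CH2:7])=[CH2:2])cc1`. In every member C1 carries the benzene ring and is double-bonded to C3; C3 is joined to C7, C7 to C2, and C2 back to C1. The bond C7-C2 breaks and the ring opens. C7-C3 rises to a double bond, C1-C2 rises to a double bond, and C3-C1 drops to a single bond. The product is an open chain with two carbon-carbon double bonds, and the benzene ring stays on C1, as in `C=CC(=C)c1ccc(F)cc1`.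

The varied group touches the reacting ring only at C1. C2 is a direct neighbour of C1, whereas C7 stands two bonds away from it. All the variation therefore lies in the benzene ring, and the members fall into groups by what that ring bears as drawn. Three carry a single halogen opposite the attachment to C1: the 4-fluorophenyl, 4-chlorophenyl and 4-bromophenyl members. Three carry oxygen or nitrogen at that same place, as in `COc1ccc([C:1]2=[CH:3][CH2:7][CH2:2]2)cc1`, `Oc1ccc([C:1]2=[CH:3][CH2:7][CH2:2]2)cc1` and `CN(C)c1ccc([C:1]2=[CH:3][CH2:7][CH2:2]2)cc1`. Two carry a carbon there that is multiply bonded to oxygen or nitrogen, as in `CC(=O)c1ccc([C:1]2=[CH:3][CH2:7][CH2:2]2)cc1` and `N#Cc1ccc([C:1]2=[CH:3][CH2:7][CH2:2]2)cc1`. The 3,5-difluorophenyl member has two fluorines, neither of them opposite the attachment and neither on a ring carbon next to it. The pentafluorophenyl member, `Fc1c(F)c(F)c([C:1]2=[CH:3][CH2:7][CH2:2]2)c(F)c1F`, has fluorine on every free ring carbon, and it alone has substituents directly beside the attachment to C1.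

Two questions are open. How high is the barrier to this ring opening, and how does it respond to these groups? One convention applies from here on: unless something else is named, an energy here is an electronic energy at ωB97M-V/def2-TZVP on geometries from B3LYP-D3(BJ)/def2-SVP in the gas phase, and a barrier is counted from the reactant at its lowest located minimum. In rising order of the barrier in electronic energy above the reactant at its lowest located minimum at ωB97M-V/def2-TZVP//B3LYP-D3(BJ)/def2-SVP in the gas phase: the 4-fluorophenyl member, 37.0 kcal/mol, and the 4-(dimethylamino)phenyl member, 37.1 kcal/mol, and the 4-bromophenyl member, 37.1 kcal/mol, and the 4-chlorophenyl member, 37.1 kcal/mol, and the 4-cyanophenyl member, 37.1 kcal/mol, and the 4-hydroxyphenyl member, 37.1 kcal/mol, and the 4-methoxyphenyl member, 37.1 kcal/mol, and the 3,5-difluorophenyl member, 37.2 kcal/mol, and the 4-acetylphenyl member, 37.2 kcal/mol, about the same; the pentafluorophenyl member, 38.7 kcal/mol. The ten values span a range of 1.7 kcal/mol between the lowest and the highest value of the barrier in electronic energy above the reactant at its lowest located minimum at ωB97M-V/def2-TZVP//B3LYP-D3(BJ)/def2-SVP in the gas phase in the series. Beside it stands a range of 1.5 kcal/mol between the lowest and the highest value of the barrier in electronic energy above the reactant at its lowest located minimum at B3LYP-D3(BJ)/def2-SVP in the gas phase in the series.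

Which other quantity changes from member to member along with the barrier? The energy of the whole step comes next: how does the open chain lie relative to the ring in each member? In rising order of the reaction energy in electronic energy between the separate, relaxed molecules of the two sides at ωB97M-V/def2-TZVP//B3LYP-D3(BJ)/def2-SVP in the gas phase: the 4-bromophenyl member, -4.9 kcal/mol, and the 4-fluorophenyl member, -4.9 kcal/mol, and the 4-(dimethylamino)phenyl member, -4.8 kcal/mol, and the 4-chlorophenyl member, -4.8 kcal/mol, and the 4-hydroxyphenyl member, -4.8 kcal/mol, and the 4-methoxyphenyl member, -4.8 kcal/mol, and the 3,5-difluorophenyl member, -4.7 kcal/mol, and the 4-acetylphenyl member, -4.7 kcal/mol, and the 4-cyanophenyl member, -4.7 kcal/mol, and the pentafluorophenyl member, -4.0 kcal/mol, about the same.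

The saddle point itself is the next place to look, and the breaking bond is the natural measure there. Its optimised structures show C7-C2 at 2.15 Å at the transition state of the 4-fluorophenyl member, C7-C2 at 2.15 Å at the transition state of the 4-(dimethylamino)phenyl member and C7-C2 at 2.15 Å at the transition state of the pentafluorophenyl member. A length is one measure of that bond, and its bond order is another. By bond order is meant the Wiberg bond order in the IAO basis, at B3LYP-D3(BJ)/def2-SVP. How far, in that measure, has C7-C2 travelled at the saddle point? C7-C2 stands at 41% of its change in bond order at the transition state of the 4-(dimethylamino)phenyl member. C7-C2 stands at 42% of its change in bond order at the transition state of the 4-fluorophenyl member. C7-C2 stands at 44% of its change in bond order at the transition state of the pentafluorophenyl member. For the position of the saddle point along the path, the transition state is central in all ten members.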